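`c1ccc([C:10]([CH:4]=[C:6]=[O:9])=[O:7])cc1.COC(=O)[CH:8]=[O:1]`

Read off the structures as drawn, the ketene carries a benzoyl group on C4: a phenyl ring sits on the carbonyl carbon C10, which bears O7, and C10 is joined to C4, a carbon with one hydrogen that belongs to the ketene unit of C4, C6 and O9. In the aldehyde, a methyl ester group sits on C8, the carbon that carries one hydrogen and O1. The reaction as drawn is `c1ccc([C:10]([CH:4]=[C:6]=[O:9])=[O:7])cc1.COC(=O)[CH:8]=[O:1]>>COC(=O)[C@H:8]1[O:7][C:10](c2ccccc2)=[CH:4][C:6](=[O:9])[O:1]1`. The step drawn here, read from left to right, is a [4+2] cycloaddition of an alpha-oxoketene with a carbonyl compound to a 1,3-dioxin-4-one.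

Both molecules are neutral as drawn, and no atom leaves: the product holds every atom of the two. Two bonds form, and each joins one molecule to the other. O7, the oxygen of the benzoyl carbonyl, bonds to the aldehyde carbon, and O7-C8 is a new bond. O1, the aldehyde oxygen, bonds to the central ketene carbon, and C6-O1 is a new bond as well. Along the chain of O7, C10, C4 and C6 the double bonds shift: O7-C10 drops to a single bond, C10-C4 rises to a double bond, and C4-C6 drops to a single bond. In the aldehyde, C8-O1 drops to a single bond. The phenyl ring and the ester group take part in none of these changes as drawn. In the transition state of the step, a carbonyl group is s-cis to the reacting double bond beside it.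

New in the product is a six-membered ring of O7, C8, O1, C6, C4 and C10. C8 now stands between two ring oxygens as a stereocentre, drawn in one configuration, with its hydrogen and the ester group; C10 bears the phenyl ring and a ring double bond to C4; C6 bears O9 as a carbonyl oxygen.

Gas phase, electronic energies, barriers from the complex of the two partners; the geometries come from B3LYP-D3(BJ)/def2-SVP. From the separated molecules this step's barrier at M06-2X/def2-TZVP reads 6.3 kcal/mol; they first bind to a complex 8.3 kcal/mol below them, and from that complex the barriers here are counted. -1.8 kcal/mol: by so much this step's barrier moves from M06-2X/def2-TZVP, 14.6 kcal/mol, to ωB97M-V/def2-TZVP, 12.8 kcal/mol. Its class, 248 steps computed alike, has a median of -1.1 kcal/mol for that change, with eight of ten from -1.5 kcal/mol to -0.7 kcal/mol: this step lies under the lower end of that span. What to allow for on a next step of this class computed alike: 0.4 kcal/mol around the barrier at M06-2X/def2-TZVP with the class's median added, as in eight of ten or more of these steps. For this step the sum is 13.5 kcal/mol and the barrier at ωB97M-V/def2-TZVP 12.8 kcal/mol: 0.7 kcal/mol apart, outside the allowance; with nothing added the two barriers lie 1.8 kcal/mol apart; this step is one of the 248 steps counted.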